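How much of the ring-closing bond exists by the time this chain reaches its saddle point? I start from the drawing: `N#C[C:2](=[CH2:5])[CH-:1][N+:3]#[C:8]C1OCCO1>>N#C[C:2]1=[CH:1][N:3]=[C:8](C2OCCO2)[CH2:5]1`. The step drawn here, read from left to right, is a 1,5-electrocyclisation of a C-vinyl nitrile ylide.

I read the left side. C1 carries the formal negative charge and N3 the formal positive charge. N3 is triple-bonded to C8, and C8 bears a saturated ring with two oxygen atoms. C1 is joined to C2, and C2 carries the cyano group and the methylene end, C5.

Now the right side. The new ring in the product has five members. C8-C5 forms and closes it. Nothing breaks outright. C1-C2 rises to a double bond. C2-C5 drops to a single bond. C8-N3 is triple on the left and double on the right.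

That leaves me with open questions. What do C8 and C5 carry as they meet? How far apart are they at the saddle point? How high is the climb, and where does the step end?

I fix the terms for charge and bond strength: the charges are IAO charges and the bond orders are of Wiberg's kind, in the IAO basis, at B3LYP-D3(BJ)/def2-SVP. I take the charges now. The two ends of the new bond start with a charge of -0.04 e on C8 at the reactant end of the path and a charge of -0.29 e on C5. At the saddle point I find a charge of 0.02 e on C8 at the transition state and a charge of -0.31 e on C5.

Next, the geometry. The optimised saddle point has a single imaginary frequency of 378i cm-1 and a C8-C5 distance of 2.46 Å at the transition state. I set that beside a C8-C5 distance of 1.50 Å at the product end of the path. How far has the new bond come? The saddle point carries a bond order of 0.32 for C8-C5 at the transition state. C8-C5 has covered 23% of the way to its product bond order.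

And the rest of the chain? I read a bond order of 1.27 for C1-C2, a bond order of 1.51 for C2-C5 and a bond order of 1.94 for C8-N3. I can place the saddle point now: the transition state is early, and the path runs in one stage.

Only now do I turn to energy. Here, what follows is electronic energy at ωB97M-V/def2-TZVP on geometries from B3LYP-D3(BJ)/def2-SVP in the gas phase, with each barrier counted from the reactant at its lowest located minimum, wherever nothing else is named. The climb comes out as a barrier of 12.5 kcal/mol in electronic energy above the reactant at its lowest located minimum at ωB97M-V/def2-TZVP//B3LYP-D3(BJ)/def2-SVP in the gas phase. The step ends with a -49.6 kcal/mol reaction energy in electronic energy between the reactant and the product, each at its lowest located minimum at ωB97M-V/def2-TZVP//B3LYP-D3(BJ)/def2-SVP in the gas phase.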